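The bonds to be made and broken stand in the reaction as drawn, `C[B:7](C)[O:4][CH:6]=[CH2:1].c1cc(C[CH:5]=[O:2])co1>>C[B:7](C)[O:2][C@H:5](Cc1ccoc1)[CH2:1][CH:6]=[O:4]`: C1-C5 and B7-O2 form, and O4-B7 breaks. As drawn, from left to right, this step is an aldol addition of a boron enolate to an aldehyde over a ring of six in which boron passes from the enolate's oxygen to the aldehyde's. The enolate partner is built around boron: B7 carries two methyl groups and O4, O4 is bonded to C6, and C6, which bears one hydrogen, is joined by a double bond to the terminal methylene carbon C1. The aldehyde has its carbonyl group at C5, double-bonded to O2, with one hydrogen on C5 and a methylene group linking C5 to the third ring position of a furan. The product side is a single molecule. In it, C6-O4 rises to a double bond and C1-C6 drops to a single bond, which makes C6 the carbon of a new aldehyde group and C1 a methylene group between C6 and C5. O2-C5 also drops to a single bond. C5 now carries O2, C1, one hydrogen and the furan-bearing methylene group, and it is drawn as a stereocentre of one configuration. O2 links C5 to B7 and its two methyl groups.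

Reaction energies are differences between the separate, relaxed molecules of the two sides; electronic energies in the gas phase are used throughout; both levels are run on one set of geometries, from B3LYP-D3(BJ)/def2-SVP. The reaction energy of this step is -28.1 kcal/mol at M06-2X/def2-TZVP, -29.1 kcal/mol at ωB97M-V/def2-TZVP, a shift of -1.0 kcal/mol. Within the class, over 70 counted steps, the median shift is -0.8 kcal/mol and eight of ten fall between -1.3 kcal/mol and -0.2 kcal/mol; among those counted, this step lies inside that span. Given a further step of the class, the reaction energy at ωB97M-V/def2-TZVP is estimated as the one at M06-2X/def2-TZVP less 0.8 kcal/mol, allowing 0.6 kcal/mol, that span's farthest reach from its median; what the margin covers is the shift's spread among the counted steps, not the error of either level; the margin, 0.6 kcal/mol, is more than half of the median's 0.8 kcal/mol: the rule tells which way the reaction energy shifts rather than by how much. Worked on this step, -28.1 kcal/mol less 0.8 kcal/mol makes -28.9 kcal/mol; the value computed at ωB97M-V/def2-TZVP is -29.1 kcal/mol; the difference, 0.2 kcal/mol, is inside the margin; without the median shift the two values lie 1.0 kcal/mol apart.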